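What has to be known about this reaction, `CC(N)(C[CH:3]([CH3:7])[CH2:2]C)[CH:5]=[O:9]>>CC(N)(C[CH:3]=[CH2:7])[CH:5]([OH:9])[CH2:2]C`? On seeing the structures, the forecaster thought of a concerted six-centre group transfer. The drawing itself says which atoms are involved. The ethyl carbon C2 moves from C3 to the aldehyde carbon C5, and the hydrogen H7 moves from the methyl carbon C7 to the carbonyl oxygen O9. C3-C2 breaks and C2-C5 forms; C7-H7 breaks and O9-H7 forms. C3-C7 rises to a double bond and C5-O9 drops to a single bond.

How hard should that be? The forecaster reasoned that a strong nonpolar carbon-carbon single bond would have to break in a cyclic electron shift. It reasoned that this saturated bond should be poorly set up to interact with the carbonyl pi system. The forecaster pictured the transferring carbon in an awkward partially bonded geometry between C3 and C5 with the hydrogen in flight at the same moment. It argued that the aldehyde should act as a reasonably good acceptor. The forecaster judged that nothing else should offer real stabilization to the cyclic transition state. The forecaster expected a barrier in the range of concerted sigma-bond metatheses of alkanes. It judged the exchange of a carbon-carbon single bond and a carbonyl pi bond for a carbon-carbon pi bond and a carbon-oxygen single bond to be roughly balanced, but that tally is mistaken: the net exchange is of a carbon-hydrogen bond and a carbonyl pi bond for a carbon-carbon pi bond and an oxygen-hydrogen bond. The forecaster concluded that the transition state should sit near the middle of the path. It expected C3-C2 to be considerably elongated there and to keep residual overlap. It expected the hydrogen to lie between C7 and O9 with C7-H7 clearly stretched.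

Three things have to be checked: the height of the climb, the lengths of the breaking bonds, and the place of the transition state on the path. Energies need a convention, and here the level is M06-2X/def2-TZVP//B3LYP-D3(BJ)/def2-SVP in the gas phase and the energies are given in electronic energy, unless something else is named; a barrier is counted from the minimum at the reactant end of the path. The calculation gives a 97.9 kcal/mol barrier in electronic energy above the minimum at the reactant end of the path at M06-2X/def2-TZVP//B3LYP-D3(BJ)/def2-SVP in the gas phase. The blind forecast of 75.0 kcal/mol for the barrier in electronic energy above the minimum at the reactant end of the path at M06-2X/def2-TZVP//B3LYP-D3(BJ)/def2-SVP in the gas phase was 22.9 kcal/mol too low. And the step as a whole? The same path carries a reaction energy of 10.9 kcal/mol in electronic energy between the minima at the two ends of the path at M06-2X/def2-TZVP//B3LYP-D3(BJ)/def2-SVP in the gas phase. At this level the step is more uphill than the roughly balanced exchange that the forecaster expected.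

How stretched is the carbon-carbon bond that breaks? The optimised structures have C3-C2 at 1.54 Å at the reactant end of the path and C3-C2 at 2.33 Å at the transition state. The forecast of 2.10 Å for C3-C2 was 0.23 Å too short. And the other breaking bond, the one to hydrogen? Here the structures have C7-H7 at 1.10 Å at the reactant end of the path and C7-H7 at 1.17 Å at the transition state. The forecast of 1.35 Å for C7-H7 was 0.18 Å too long.

The forming bonds still need their numbers. The transition state holds C2-C5 at 1.89 Å and O9-H7 at 1.63 Å. Next come C2-C5 at 1.54 Å at the product end of the path and O9-H7 at 0.97 Å.

Can lengths of different bonds be compared directly? A common measure helps, and the bond orders are of Wiberg's kind, in the IAO basis and the charges are IAO charges, at B3LYP-D3(BJ)/def2-SVP. The bond order of C3-C2 at the transition state, 0.32, is smaller than that of C7-H7, 0.73. The bond order of C2-C5 at the transition state, 0.61, is larger than that of O9-H7, 0.17. The two bonds that change in order show C3-C7 with a bond order of 1.22 at the transition state and C5-O9 with a bond order of 1.37. What do the atoms of the carbonyl group carry? The oxygen has a charge of -0.39 e on O9 at the reactant end of the path and then a charge of -0.53 e on O9 at the transition state, and the carbon has a charge of 0.25 e on C5 at the reactant end of the path and then a charge of 0.15 e on C5 at the transition state.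

Where, then, does the transition state lie? C3-C2 stands at 68% of its change in bond order, and C7-H7 stands at 25% of its change in bond order. C2-C5 stands at 61% of its change in bond order, and O9-H7 stands at 20% of its change in bond order. The four forming and breaking bonds have made 44% of their change in bond order on average. The blind forecast that the transition state would be central holds: this is a central transition state.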